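The question is which bonds change in `COC(=O)O[c:1]1[cH:6][cH:5][c:8]([O:11][CH2:4]/[CH:9]=[CH:7]/C)[cH:2][cH:13]1>>COC(=O)O[C:1]1=[CH:6][C@@H:5]([C@H:7](C)[CH:9]=[CH2:4])[C:8](=[O:11])[CH:2]=[CH:13]1` and how high the barrier of this step is. C5-C7 forms and O11-C4 breaks: one bond made, one bond lost, and every other change at the labelled atoms is a change of bond order. Start with the reactant. It has a benzene ring of six carbons: C1, C6, C5, C8, C2, C13. C1 carries the oxygen of the methyl carbonate group, and C8, across the ring from C1, carries the ether oxygen O11. O11 is bonded to the methylene carbon C4, C4 is bonded to C9, and C9 is double-bonded to C7, which bears a methyl group. C5 stands next to C8 and carries a hydrogen. Counting from C5 through C8, O11, C4 and C9 to C7 gives six atoms, so C5 and C7 are the two ends of a chain of six. At the transition state C5, C8, O11, C4, C9 and C7 form a ring of six atoms in a chair, and changing bonds lie outside it as well.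

Now the chain. C9-C7 drops to a single bond and C4-C9 rises to a double bond, so the chain is attached to the ring through C7, the carbon with the methyl group, and C4 becomes the methylene end of a vinyl group. In the ring, C8-O11 rises to a double bond, and C8 becomes a carbonyl carbon. C5-C8 and C5-C6 drop to single bonds, and C5 becomes a saturated carbon carrying its hydrogen and the new substituent. C8-C2 and C1-C13 drop to single bonds, while C6-C1 and C13-C2 rise to double bonds. The product is a cyclohexadienone that still carries the methyl carbonate group on C1, and it is drawn with a defined configuration at C5 and at C7. All of these changes belong to the same step.

Each number in a solvent rests on single points at the gas-phase geometries, in electronic energy at B3LYP-D3(BJ)/def2-SVP, and is set against the gas phase; the barrier is counted from the minimum at the reactant end of the path; up to 0.5 kcal/mol counts as about the same. In the calculation the step has a barrier of 29.4 kcal/mol in the gas phase. Acetonitrile lowers the barrier by 1.1 kcal/mol in the conductor-like model and lowers it by 0.3 kcal/mol in SMD: the second counts as about the same as in the gas phase. Toluene lowers the barrier by 0.6 kcal/mol in the conductor-like model and raises it by 0.1 kcal/mol in SMD: the second counts as about the same as in the gas phase. Acetonitrile and toluene leave the barrier about where the other does, 0.5 kcal/mol apart, both in the conductor-like model. Charges are IAO charges. The labelled atoms are the ring carbons C1, C2, C5, C6, C8 and C13, the oxygen O11 and the chain carbons C4, C9 and C7; at them C5-C7 forms, O11-C4 breaks, C8-O11, C4-C9, C6-C1 and C13-C2 rise to double bonds, and C5-C8, C9-C7, C5-C6, C8-C2 and C1-C13 drop to single bonds. At the transition state the labelled atoms bear 0.23 e more charge, signs aside, than at the reactant end of the path. Take 100 steps computed alike whose labelled atoms bear over 0.10 e more charge, signs aside, at the transition state: acetonitrile in the conductor-like model lowers the barrier in 64 of them, leaves it about the same in 20 and raises it in 16; this step is among the 64 with the lower barrier; in SMD acetonitrile leaves this step's barrier about the same.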